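What do we mean by "the barrier" of this step, when one saddle point can be quoted as so many different numbers?

Let us begin with the drawing: `CC(C)(C)[N:7]=[N+:6]=[N-:4].FC(F)C[C:5]#[CH:1]>>CC(C)(C)[n:7]1[n:6][n:4][cH:1][c:5]1CC(F)F`. The azide `CC(C)(C)[N:7]=[N+:6]=[N-:4]` carries a tert-butyl group on N7, N6 is the middle nitrogen, and N4 is the free end. The alkyne `[CH:1]#[C:5]CC(F)F` has a hydrogen on C1, and C5 carries a difluoroethyl group. The new bonds are N7-C5 and N4-C1. The tert-butyl group and the difluoroethyl group therefore sit on neighbouring atoms of the product. The product `CC(C)(C)n1nncc1CC(F)F` holds a five-membered ring.

As drawn, from left to right, this step is a 1,3-dipolar cycloaddition of an azide to an alkyne.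

The forecaster reasoned that neither partner is strongly polarized and that their orbital gap is large. It thought the difluoroethyl group able to give only a weak acceleration. The tert-butyl group beside C5 should add to the cost. The forecaster judged the bending of the azide to be the main expense. A slow step would be the outcome. For the energy of the whole step, the forecaster reasoned that two pi bonds are exchanged for two new sigma bonds. That exchange should make the reaction energy negative.

Now we need a convention: unless something else is named, barriers are counted from the separated molecules and given in electronic energy, in the gas phase, at ωB97M-V/def2-TZVP//B3LYP-D3(BJ)/def2-SVP.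

On that footing the saddle point stands at a 20.7 kcal/mol barrier in electronic energy above the separated molecules at ωB97M-V/def2-TZVP//B3LYP-D3(BJ)/def2-SVP in the gas phase. The blind forecast of 27.0 kcal/mol for the barrier in electronic energy above the separated molecules at ωB97M-V/def2-TZVP//B3LYP-D3(BJ)/def2-SVP in the gas phase came out 6.3 kcal/mol too high.

Let us now change the kind of energy, one step at a time. Including vibrational zero-point motion, the calculation has a 21.4 kcal/mol barrier in electronic energy with zero-point energy above the separated molecules at ωB97M-V/def2-TZVP//B3LYP-D3(BJ)/def2-SVP in the gas phase. Thermal corrections then bring us to a 21.1 kcal/mol barrier in enthalpy above the separated molecules at ωB97M-V/def2-TZVP//B3LYP-D3(BJ)/def2-SVP in the gas phase. Entropy enters with a 33.1 kcal/mol barrier in free energy (harmonic, 1 atm) above the separated molecules at ωB97M-V/def2-TZVP//B3LYP-D3(BJ)/def2-SVP in the gas phase.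

The treatment of low modes after Grimme lets each vibration's entropy lie between that of a harmonic oscillator and that of a free rotor, the softer the vibration the closer to the rotor, while zero-point energy and enthalpy stay harmonic. With that treatment the saddle point stands at a 34.6 kcal/mol barrier in free energy (low modes after Grimme, 1 atm) above the separated molecules at ωB97M-V/def2-TZVP//B3LYP-D3(BJ)/def2-SVP in the gas phase.

The standard state comes next. The harmonic treatment now yields a 31.2 kcal/mol barrier in free energy (harmonic, 1 M) above the separated molecules at ωB97M-V/def2-TZVP//B3LYP-D3(BJ)/def2-SVP in the gas phase. The Grimme treatment yields a 32.7 kcal/mol barrier in free energy (low modes after Grimme, 1 M) above the separated molecules at ωB97M-V/def2-TZVP//B3LYP-D3(BJ)/def2-SVP in the gas phase.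

There remains the starting point of the count. The two partners can also form a complex, and from there we find a 24.8 kcal/mol barrier in electronic energy above the complex of the two partners at ωB97M-V/def2-TZVP//B3LYP-D3(BJ)/def2-SVP in the gas phase. The same zero carries a 28.0 kcal/mol barrier in free energy (harmonic, 1 M) above the complex of the two partners at ωB97M-V/def2-TZVP//B3LYP-D3(BJ)/def2-SVP in the gas phase.

Finally, let us look at where the step leads. The step has a reaction energy that comes to -70.5 kcal/mol in electronic energy between the separate, relaxed molecules of the two sides at ωB97M-V/def2-TZVP//B3LYP-D3(BJ)/def2-SVP in the gas phase. The blind forecast of -65.0 kcal/mol for the reaction energy in electronic energy between the separate, relaxed molecules of the two sides at ωB97M-V/def2-TZVP//B3LYP-D3(BJ)/def2-SVP in the gas phase came out 5.5 kcal/mol too high. The path has a reaction energy that comes to -66.5 kcal/mol in electronic energy between the minima at the two ends of the path at ωB97M-V/def2-TZVP//B3LYP-D3(BJ)/def2-SVP in the gas phase. The same path also shows a reaction energy that comes to -65.8 kcal/mol in electronic energy between the minima at the two ends of the path at B3LYP-D3(BJ)/def2-SVP in the gas phase.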